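How high is the barrier of this step, and what should I allow for on a next step like it?

Begin with the groups on the reacting atoms, as drawn in `CC(=O)[C:2]#[N+:9][O-:4].C1CC1[C:6]#[CH:5]>>CC(=O)[c:2]1[n:9][o:4][cH:5][c:6]1C1CC1`. As drawn, from left to right, this step is a 1,3-dipolar cycloaddition of a nitrile oxide to an alkyne.

On the left stands a nitrile oxide with an acetyl group on C2. The carbonyl carbon of that group is bonded directly to C2, so the carbonyl group stands next to a reacting atom, and its own bonds stay as drawn. C2 is joined to N9 by a triple bond. N9 carries a formal positive charge, and O4, bonded to N9, carries a formal negative charge. On the right stands an alkyne, with a cyclopropyl group on C6 and a hydrogen on C5, the two carbons joined by a triple bond. The three-membered ring is attached to C6 through one of its carbons, and it stays intact from left to right.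

Two bonds form between the molecules. C2-C6 forms, joining the carbon that bears the acetyl group to the carbon that bears the cyclopropyl group. O4-C5 forms, joining the oxygen to the carbon that bears the hydrogen. At the saddle point the reacting atoms form a ring of five atoms. As drawn in the product, C2-N9 drops to a double bond, and C6-C5 drops to a double bond.

The product holds a new ring of five atoms, with its nitrogen and oxygen neighbours. In that ring C2 bears the acetyl group, C6 the cyclopropyl group and C5 its hydrogen, and the formal charges on N9 and O4 are gone.

Gas phase, electronic energies, barriers from the separated molecules; the geometries come from B3LYP-D3(BJ)/def2-SVP. 14.8 kcal/mol at B3LYP/def2-SVP, 8.8 kcal/mol at B3LYP-D3(BJ)/def2-SVP: this step's barrier moves by -6.0 kcal/mol between the two. The class's own record, 111 steps computed alike: a median move of -6.8 kcal/mol, eight of ten from -8.5 kcal/mol to -5.2 kcal/mol: this step lies inside that span. In eight of ten or more of these steps the class's median, added to the barrier at B3LYP/def2-SVP, gave the barrier at B3LYP-D3(BJ)/def2-SVP to within 1.7 kcal/mol: on a next step of the class computed alike allow for that much. This step's own sum, 8.0 kcal/mol, misses its barrier at B3LYP-D3(BJ)/def2-SVP by 0.8 kcal/mol: within the allowance; taken as it is, the barrier at B3LYP/def2-SVP misses that at B3LYP-D3(BJ)/def2-SVP by 6.0 kcal/mol; this step is itself among the 111 steps counted.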